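`C(c1ccc(cc1)Cl)N1CCC2(OC[CH2:2][N:5]([C:1](=[O:3])[c:6]3cccs3)[CH2:4]2)CC1`

The molecule is built on a piperidine ring and a morpholine ring that share a single spiro carbon, which is bonded to C4 and to the morpholine oxygen. The piperidine nitrogen carries a benzyl group with chlorine opposite the methylene on its benzene ring, and the morpholine nitrogen N5 carries a carbonyl group bearing a thiophene ring through C6. `C(c1ccc(cc1)Cl)N1CCC2(OC[CH2:2][N:5]([C:1](=[O:3])[c:6]3cccs3)[CH2:4]2)CC1` The moving part is C1-N5, which joins the carbonyl carbon C1 to N5, with the ring methylenes C2 and C4 as the other two neighbours of that nitrogen. No bond forms or breaks: this is a turn around the carbon-nitrogen bond in a tertiary amide. At the start C4 stands on the side of O3, and at the end C2 does. OrbMol v2 (a neural network potential) provided the energies and structures.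

The forecaster saw the drawing, the type of step and a note on the start, and no number. It reasoned that the barrier came mainly from losing the donation of the nitrogen lone pair into the carbonyl, and it began from an ordinary tertiary amide in the gas phase, with nothing polar nearby to stabilise the charge-separated ground state. It then took some height away, as the electron-rich thiophene donated into the carbonyl and competed with the nitrogen, while its bulk twisted the amide a little at the outset. The ring oxygen, two bonds beyond C2, pulled mildly on the nitrogen through the sigma framework and made it a weaker donor. C4, beside the spiro carbon, struck it as the more hindered neighbour, and it judged that crowding between the thiophene and the groups on nitrogen eased on the way to the perpendicular geometry, with the two rotamers staying close in energy. At the saddle point it pictured a pyramidal nitrogen with its lone pair in the carbonyl plane, probably anti to O3, and the thiophene still conjugated with the carbonyl. The axis, it concluded, gave up its partial double-bond character and stretched toward a single bond.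

How high is the barrier? Barriers count from the starting form, in gas-phase electronic energy, unless noted. The computation gives a saddle point 10.2 kcal/mol above the start in electronic energy and a barrier of 10.0 kcal/mol in free energy (298 K, one atmosphere, Grimme's treatment of low modes). A single initial conformer stands behind the barrier. On the barrier in electronic energy the forecaster said 14.0 kcal/mol, which is 3.8 kcal/mol too high. How do the two ends compare? End minus start comes to 0.3 kcal/mol in electronic energy, and the two count as level. In free energy at 298 K the end lies at 0.6 kcal/mol against the start.

What happens along the axis? C1-N5 measures 1.43 Å at the saddle point, against 1.36 Å at the start and 1.37 Å at the end. On the axis at the saddle point the forecaster offered 1.45 Å, which is 0.02 Å too long. OrbMol v2 imitates ωB97M-V in def2-TZVPD. How do the atoms around N5 respond? The angle sum at N5 moves from 360° through about 335° in the transition state to 354°. At the saddle point C4 and C2 straddle the carbonyl plane and lean toward O3. The dihedral angle O3-C1-N5-C2 reads 70° at the saddle point, against about 170° at the start and about 0° at the end. The torsion angle O3-C1-N5-C4 passes from about -10° through -53° at the transition state to about -150°.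

What do the carbonyl and the thiophene do meanwhile? C1-O3 reads 1.21 Å at the saddle, against 1.22 Å at the start and 1.22 Å at the end. A turn about C1-C6 comes with the motion. At the start C1-C6 is 1.49 Å, at the saddle point 1.47 Å, at the end 1.49 Å. Just one of the two paths over the top was followed.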